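`C[N:7]1N[C:3](=O)[C@H:2](C)[C@@H:9]1O`

A methyl group sits on N7, a methyl group on C2, a hydroxyl group on C9 and a carbonyl oxygen on C3 in the step `C[N:7]1N[C:3](=O)[C@H:2](C)[C@@H:9]1O>>C/[CH:2]=[CH:9]\O.C[N:7]1N[C:3]1=O`.

In this step, as in every member of its class, a carbon-nitrogen bond forms, a carbon-carbon bond breaks, a carbon-nitrogen bond breaks and a carbon-carbon single bond becomes a double bond; the members are steps that start from one molecule, all from two public data sets and recomputed here. Membership goes by the changing bonds and by which of them share an atom, not by what else the molecule bears; the largest member has 10 non-hydrogen atoms.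

The reactant `C[C@H:2]1[C:3](=O)N[N:7](C)[C@H:9]1O` is a five-membered ring of two neighbouring nitrogens and three carbons: N7, the second nitrogen with its one hydrogen, C3, C2 and C9. C3 is a carbonyl carbon joined to that second nitrogen and to C2. C2 and C9 each carry one hydrogen, and both are stereocentres as drawn. C9 lies between C2 and N7, and so it bears a nitrogen and an oxygen on the one carbon. In the step, N7-C3 forms, C2-C3 breaks, C9-N7 breaks, and C9-C2 rises to a double bond. At the saddle point the reacting atoms N7, C3, C2 and C9 form a ring of four atoms. Two molecules come out of the one. The enol `C/[CH:2]=[CH:9]\O` has a new double bond between C2, which bears the methyl group and a hydrogen, and C9, which bears the hydroxyl group and a hydrogen. The other molecule, `C[N:7]1N[C:3]1=O`, is a new three-membered ring in which C3 now bears both nitrogens and the carbonyl oxygen.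

Electronic energies in the gas phase, barriers from the minimum at the reactant end of the path; both levels on geometries from B3LYP-D3(BJ)/def2-SVP. 89.0 kcal/mol at B3LYP-D3(BJ)/def2-SVP, 92.3 kcal/mol at ωB97M-V/def2-TZVP: this step's barrier moves by +3.3 kcal/mol between the two. Over 419 steps of the class, computed alike, that change has a median of +3.8 kcal/mol; its middle eight tenths run from +0.7 kcal/mol to +7.7 kcal/mol: this step lies inside that span. The class moves by +3.8 kcal/mol in the median, by less than its allowance; on a single step the median may help or not; for a next step of this class computed alike, add the class's median to its barrier at B3LYP-D3(BJ)/def2-SVP and allow 3.9 kcal/mol either way for the barrier at ωB97M-V/def2-TZVP: the sum lay that near in eight of ten or more of the steps counted. Two distances for this step: 3.3 kcal/mol between its barriers at B3LYP-D3(BJ)/def2-SVP and at ωB97M-V/def2-TZVP as they stand, 0.5 kcal/mol once the median is added (92.8 kcal/mol): the latter is within the allowance. The 419 steps counted include this step.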